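What sits at the reacting atoms? In `CNC(=O)[CH2:3][CH2:7][S@@:2](C)=[O:8]>>CNC(=O)[CH:3]=[CH2:7].C[S:2][OH:8]`, C3 carries the carbonyl carbon of a methylamide group, and C7 carries S2, which bears a methyl group and O8.

As drawn, from left to right, this step is a sulfoxide syn elimination.

Which molecules stand on each side? On the left is one molecule, `CNC(=O)[CH2:3][CH2:7][S@@:2](C)=[O:8]`, with a chain of two carbons, C3 and C7, between the amide carbonyl and the sulfoxide sulfur S2, a stereocentre as drawn. On the right are two: the alkene `[CH2:7]=[CH:3]C(=O)NC`, with the amide on C3 and a methylene end at C7, and the sulfenic acid `C[S:2][OH:8]`, in which S2 bears the methyl group and O8 bears the former H3.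

Which bonds change? H3-C3 breaks, C7-S2 breaks, and H3-O8 forms. Of the two hydrogens on C3, H3 is the one that passes to O8. C3-C7 rises to a double bond, and S2-O8 drops to a single bond.

One set of geometries, optimised at B3LYP-D3(BJ)/def2-SVP, serves both levels; a reaction energy is the difference between the separate, relaxed molecules of the two sides; the energies are electronic, in the gas phase.

This step's reaction energy reads 16.9 kcal/mol at B3LYP-D3(BJ)/def2-SVP and 21.6 kcal/mol at ωB97M-V/def2-TZVP: the reaction energy shifts by +4.7 kcal/mol.

Over 87 counted steps of this class, the same change of level shifts the reaction energy by +6.2 kcal/mol in the median, by +4.6 kcal/mol to +7.3 kcal/mol in eight of ten; this step is among those counted and lies inside that span.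

For a further step in this class, the estimate of the reaction energy at ωB97M-V/def2-TZVP is the value at B3LYP-D3(BJ)/def2-SVP plus 6.2 kcal/mol, allowing 1.6 kcal/mol, as far as that span reaches from the median; the margin tells how well the one level can stand in for the other in this class, not how accurate either is.

This step by the rule: 16.9 kcal/mol plus 6.2 kcal/mol comes to 23.1 kcal/mol, against 21.6 kcal/mol at ωB97M-V/def2-TZVP, 1.5 kcal/mol away, inside the margin.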